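`C/[CH:6]=[N+:1](/C)[O-:5].NC(=O)[CH:7]=[CH2:4]>>C[C@@H:6]1[N:1](C)[O:5][CH2:4][C@@H:7]1C(N)=O`

`C/[N+:1]([O-:5])=[CH:6]/C1CC1.NC(=O)[CH:7]=[CH2:4]>>C[N:1]1[O:5][CH2:4][C@H:7](C(N)=O)[C@@H:6]1C1CC1`

Read from left to right, both reactions drawn here are of one class: each is a 1,3-dipolar cycloaddition of a nitrone to an alkene.

Both the methyl member and the cyclopropyl member use the same alkene, acrylamide, and the same set of reacting atoms. In the alkene, C7 carries the carbamoyl group and C4 is the bare methylene end. The nitrone has a carbon-nitrogen double bond, C6-N1, with a positive charge on N1 and a negative charge on O5; a methyl group sits on N1 and a hydrogen on C6. Two bonds form: C6-C7 and O5-C4. C6-N1 drops to a single bond, and C7-C4 drops to a single bond. No atom leaves either molecule, and the product carries no formal charges.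

The one group that is changed sits on C6, an atom that gains a bond: a methyl group in the methyl member, a cyclopropyl ring in the cyclopropyl member. Each product is an isoxazolidine, a five-membered ring running N1, O5, C4, C7, C6 and back to N1, with a methyl group on N1 and the carbamoyl group on C7. On C6, the product of each member keeps that member's group.

No lower barrier is named where the two lie within 1.0 kcal/mol; the two barriers have the same kind of zero: the separated molecules; the numbers compared are electronic energies in the gas phase; the energies at both levels rest on the geometries optimised at B3LYP-D3(BJ)/def2-SVP.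

The methyl member's barrier stands at 7.4 kcal/mol and the cyclopropyl member's at 6.2 kcal/mol at B3LYP-D3(BJ)/def2-SVP: the cyclopropyl member has the lower barrier, by 1.2 kcal/mol.

For the methyl member the barrier at B3LYP-D3(BJ)/def2-TZVP is 12.5 kcal/mol, for the cyclopropyl member it is 11.9 kcal/mol; with 0.6 kcal/mol between the two, the barriers are too close to call.

The change from B3LYP-D3(BJ)/def2-SVP to B3LYP-D3(BJ)/def2-TZVP moves the methyl member's barrier by +5.1 kcal/mol and the cyclopropyl member's by +5.7 kcal/mol; taken as the cyclopropyl member's barrier less the methyl member's, the gap is -1.2 kcal/mol at B3LYP-D3(BJ)/def2-SVP and -0.6 kcal/mol at B3LYP-D3(BJ)/def2-TZVP, a move of 0.6 kcal/mol.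

Among 161 counted pairs that 208 reactions of the class form, 5.1 kcal/mol is the median size of a barrier's move and 0.4 kcal/mol that of a gap's; eight of ten gaps move by 0.9 kcal/mol or less; counted over the 97 pairs whose gap is called at B3LYP-D3(BJ)/def2-SVP: the same order at B3LYP-D3(BJ)/def2-TZVP in 81, the other order in 2, too close to call in 14; the count takes in this pair too.

If a further pair of this class is in question, carry the gap over from B3LYP-D3(BJ)/def2-SVP to B3LYP-D3(BJ)/def2-TZVP unchanged and allow 0.9 kcal/mol, which covers eight cases of ten; a single barrier is another matter: its median move, 5.1 kcal/mol, is at least twice the gap's, 0.4 kcal/mol; the 0.9 kcal/mol comes from the spread of the gaps' moves and says nothing of the error of either level.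

This pair's own move of the gap, 0.6 kcal/mol, lies within the 0.9 kcal/mol that covers eight cases of ten; the cyclopropyl member has the lower barrier at B3LYP-D3(BJ)/def2-SVP; at B3LYP-D3(BJ)/def2-TZVP the two are too close to call.

How often such an estimate holds was counted on some computed cases of the class; for further cases it may hold less often.

Each member's transition state is the exo one; the endo paths are not compared here.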